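What sits on the reacting atoms? In the first molecule, `[CH2-:6][N+:5]#[C:1]C`, C1 carries a methyl group and has a triple bond to the positively charged N5. N5 in turn is joined to C6, a methylene end with a formal negative charge. The second molecule, `C[C:4]#[C:7]C1CCCC1`, has alkyl groups on both alkyne carbons: a methyl group on C4 and a cyclopentyl ring on C7.

What happens to these atoms? The reaction as drawn is `C[C:1]#[N+:5][CH2-:6].C[C:4]#[C:7]C1CCCC1>>C[C:1]1=[N:5][CH2:6][C:7](C2CCCC2)=[C:4]1C`. As drawn, from left to right, this step is a 1,3-dipolar cycloaddition of a nitrile ylide to an alkyne. Two bonds form in this step, C1-C4 and C6-C7. The two methyl-bearing carbons C1 and C4 become neighbours, and the methylene carbon C6 becomes the neighbour of the cyclopentyl-bearing C7. The product, `CC1=NCC(C2CCCC2)=C1C`, holds a five-membered ring.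

How high should the climb be? The forecaster reasoned that the alkyne carries no activating acceptor group, so the barrier should be higher than for an activated partner. The forecaster argued that the very reactive dipole would pay little distortion penalty, and that this would keep the climb in check.

How far down should the step go? The forecaster reasoned that two new sigma bonds would replace two pi components, and that the intrinsic high energy of the ylide would be relieved. The step should therefore run downhill.

What does the calculation give for the climb? The level is ωB97M-V/def2-TZVP//B3LYP-D3(BJ)/def2-SVP in the gas phase and the energies are given in electronic energy, unless something else is named; a barrier is counted from the complex of the two partners. The saddle point of this step presents a barrier in electronic energy above the complex of the two partners at ωB97M-V/def2-TZVP//B3LYP-D3(BJ)/def2-SVP in the gas phase that comes to 14.2 kcal/mol. The blind forecast of 12.0 kcal/mol for the barrier in electronic energy above the complex of the two partners at ωB97M-V/def2-TZVP//B3LYP-D3(BJ)/def2-SVP in the gas phase lies 2.2 kcal/mol under the calculated value.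

Which kind of energy does that number depend on? The ladder of kinds starts with a barrier in electronic energy with zero-point energy above the complex of the two partners at ωB97M-V/def2-TZVP//B3LYP-D3(BJ)/def2-SVP in the gas phase that comes to 14.3 kcal/mol. Next comes a barrier in enthalpy above the complex of the two partners at ωB97M-V/def2-TZVP//B3LYP-D3(BJ)/def2-SVP in the gas phase that comes to 13.4 kcal/mol. The free energy of activation is the difference in Gibbs free energy between the saddle point and the minimum from which the climb starts. For this step the calculation arrives at a barrier in free energy (harmonic, 1 atm) above the complex of the two partners at ωB97M-V/def2-TZVP//B3LYP-D3(BJ)/def2-SVP in the gas phase that comes to 17.2 kcal/mol. A separate treatment of the low modes leads to a barrier in free energy (low modes after Grimme, 1 atm) above the complex of the two partners at ωB97M-V/def2-TZVP//B3LYP-D3(BJ)/def2-SVP in the gas phase that comes to 15.9 kcal/mol. A change of standard state gives a barrier in free energy (harmonic, 1 M) above the complex of the two partners at ωB97M-V/def2-TZVP//B3LYP-D3(BJ)/def2-SVP in the gas phase that comes to 17.2 kcal/mol, and with the low modes treated apart, a barrier in free energy (low modes after Grimme, 1 M) above the complex of the two partners at ωB97M-V/def2-TZVP//B3LYP-D3(BJ)/def2-SVP in the gas phase that comes to 15.9 kcal/mol.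

How does the number depend on the level of theory? The barrier in electronic energy above the complex of the two partners in the gas phase, always with the saddle point and the minima on both sides as optimised at B3LYP-D3(BJ)/def2-SVP, comes to 12.7 kcal/mol at B3LYP-D3(BJ)/def2-SVP, 11.7 kcal/mol at B3LYP-D3(BJ)/6-31G(d), 11.6 kcal/mol at PBE0-D3(BJ)/def2-SVP, 14.5 kcal/mol at ωB97X-D/def2-SVP and 14.2 kcal/mol at ωB97M-V/def2-TZVP. Each of the other levels can also be set beside the level of the geometry. With a change of basis set, in electronic energy in the gas phase, the change from B3LYP-D3(BJ)/def2-SVP to B3LYP-D3(BJ)/6-31G(d)//B3LYP-D3(BJ)/def2-SVP moves the barrier, counted from the complex of the two partners, by 1.0 kcal/mol, which counts as about the same. With a change of functional, in electronic energy in the gas phase, the change from B3LYP-D3(BJ)/def2-SVP to PBE0-D3(BJ)/def2-SVP//B3LYP-D3(BJ)/def2-SVP lowers the barrier, counted from the complex of the two partners, by 1.1 kcal/mol. With yet another functional, in electronic energy in the gas phase, the change from B3LYP-D3(BJ)/def2-SVP to ωB97X-D/def2-SVP//B3LYP-D3(BJ)/def2-SVP raises the barrier, counted from the complex of the two partners, by 1.8 kcal/mol.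

Where does the step lead? The ring product lies at a -90.0 kcal/mol reaction energy in electronic energy between the minima at the two ends of the path at ωB97M-V/def2-TZVP//B3LYP-D3(BJ)/def2-SVP in the gas phase. The blind forecast of -60.0 kcal/mol for the reaction energy in electronic energy between the minima at the two ends of the path at ωB97M-V/def2-TZVP//B3LYP-D3(BJ)/def2-SVP in the gas phase lies 30.0 kcal/mol over the calculated value. The same minima have a -84.9 kcal/mol reaction energy in electronic energy between the minima at the two ends of the path at B3LYP-D3(BJ)/def2-SVP in the gas phase.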